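Look first at the groups on the reacting atoms in the reaction as drawn: `C/[N:9]=[N+:4](\C)[N-:8]c1ccccc1F.C[C:6]#[CH:5]>>C[N:9]1[N:4](C)[N:8](c2ccccc2F)[CH:5]=[C:6]1C`. The step drawn here, read from left to right, is a 1,3-dipolar cycloaddition of an azimine to an alkyne.

What do you see on the azimine, `C/[N:9]=[N+:4](\C)[N-:8]c1ccccc1F`? It is a chain of three nitrogens, and each one carries a group. N9 bears a methyl group and is joined by a double bond to N4, which carries the positive formal charge and a second methyl group. N4 is joined by a single bond to N8, which carries the negative formal charge and a phenyl ring. That ring has a fluorine on the carbon next to the one bonded to N8.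

And the alkyne, `[CH:5]#[C:6]C`? This is propyne: C6 bears a methyl group, C5 bears a hydrogen, and a triple bond links the two. The ends of the nitrogen chain are N9 and N8; the ends of the triple bond are C6 and C5.

Which atoms pair up? N9 bonds to C6, the carbon with the methyl group, and N8 bonds to C5, the carbon with the hydrogen. Two bonds form, N9-C6 and N8-C5. In the same step N9-N4 drops to a single bond and C6-C5 drops to a double bond. At the saddle point the reacting atoms make up a ring of five atoms.

What is new in the product, `C[C:6]1=[CH:5][N:8](c2ccccc2F)[N:4](C)[N:9]1C`? It has a ring of five atoms, closed by the two new bonds. The methyl groups remain on N9, N4 and C6, the fluorinated phenyl ring on N8 and the hydrogen on C5, and the formal charges are gone.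

The geometries come from B3LYP-D3(BJ)/def2-SVP; the barriers, electronic energies in the gas phase, count from the separated molecules. At B3LYP/def2-SVP this step's barrier is 22.2 kcal/mol, at B3LYP-D3(BJ)/def2-SVP 13.1 kcal/mol: a move by -9.1 kcal/mol. Eight of ten of the 255 steps of its class computed alike show a move between -10.2 kcal/mol and -7.4 kcal/mol, with a median of -8.8 kcal/mol: this step lies inside that span. For a next step of this class computed alike: add the class's median to the barrier at B3LYP/def2-SVP and allow for 1.4 kcal/mol: so near the sum came to the barrier at B3LYP-D3(BJ)/def2-SVP in eight of ten or more of these steps. On this step itself 22.2 kcal/mol with the median added gives 13.4 kcal/mol, 0.3 kcal/mol from the 13.1 kcal/mol at B3LYP-D3(BJ)/def2-SVP: within that allowance.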